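Look at this reaction with nothing but the structures in front of you: `COC(=O)[C@]1(CO)C[C@H:1]2[N:5]=[N:7][C@:2]1(C)[N:3]=[N:6]2>>COC(=O)[C@]1(CO)C[CH:1]=[N:5][N:7]=[C:2]1C.[N:6]#[N:3]`. As drawn, from left to right, this step is a retro-Diels-Alder loss of dinitrogen from the bicyclic adduct of an azine and an alkene. What came to the forecaster's mind at once? The forecaster reasoned that the azo bridge would leave as dinitrogen and that C1 and C2 would become the ends of a conjugated azine.

Now read the drawing with me. C1 and C2 are the bridgeheads. C1 carries one hydrogen, and C2 carries a methyl group. N3 and N6 make a two-atom bridge with a double bond between them, and N5 and N7 make a second bridge of the same kind. The third bridge runs through a methylene group and the carbon bearing the ester and hydroxymethyl groups. Which bonds must go? Two bonds break, C2-N3 and N6-C1. On the product side, C2-N7 rises to a double bond, C1-N5 rises to a double bond, and N5-N7 drops to a single bond. N3 and N6 depart as a separate molecule with a triple bond.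

How high should the barrier be? The forecaster reasoned that the driving force would be very large. A triple bond would form in the departing molecule, and the residue would gain a conjugated chain of double bonds. Adducts of this kind should therefore be fragile, and the forecaster concluded that the barrier would be low. It expected that barrier to lie beneath those of carbocyclic azo bridges, where no such conjugation would develop.

And the look of the transition state? With so strong a driving force, the transition state should come early. The breaking bonds would be stretched moderately beyond single-bond lengths, and the nitrogen pair would still be short of its triple-bond geometry. What about the two bonds taken apart? The forecaster pictured the quaternary bridgehead C2 with its methyl group as the weaker site and the methine C1 as the firmer one. It expected C2-N3 to stretch further than N6-C1 at the transition state.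

Now you can turn to the calculation. What energies does it offer? Unless something else is named, an energy here is an electronic energy at ωB97M-V/def2-TZVP on geometries from B3LYP-D3(BJ)/def2-SVP in the gas phase, and a barrier is counted from the reactant at its lowest located minimum. On that footing, the climb comes out as a 12.1 kcal/mol barrier in electronic energy above the reactant at its lowest located minimum at ωB97M-V/def2-TZVP//B3LYP-D3(BJ)/def2-SVP in the gas phase. The blind forecast of 16.0 kcal/mol for the barrier in electronic energy above the reactant at its lowest located minimum at ωB97M-V/def2-TZVP//B3LYP-D3(BJ)/def2-SVP in the gas phase was 3.9 kcal/mol too high. And the two sides of the arrow? Between them you find a -37.9 kcal/mol reaction energy in electronic energy between the separate, relaxed molecules of the two sides at ωB97M-V/def2-TZVP//B3LYP-D3(BJ)/def2-SVP in the gas phase.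

Next, the geometry of the breaking bonds. The optimised structures give C2-N3 measuring 1.49 Å at the reactant end of the path and C2-N3 measuring 1.84 Å at the transition state. The forecast of 1.95 Å for C2-N3 was 0.11 Å too long, which counts as a hit. The partner bond has N6-C1 measuring 1.47 Å at the reactant end of the path and N6-C1 measuring 1.78 Å at the transition state. The forecast of 1.88 Å for N6-C1 was 0.10 Å too long, which counts as a hit. C2-N3 at the transition state, 1.84 Å, is longer than N6-C1, 1.78 Å.

How far has each bond come at the saddle point? By bond order is meant the Wiberg bond order in the IAO basis, by charge the IAO charge, at B3LYP-D3(BJ)/def2-SVP. The bond order of C2-N3 at the transition state, 0.55, and that of N6-C1, 0.59, are about the same. The departing nitrogens show N3-N6 with a bond order of 2.33 at the transition state. The ring that stays behind has C2-N7 with a bond order of 1.26, C1-N5 with a bond order of 1.26 and N5-N7 with a bond order of 1.55.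

What do the charges do? On one departing nitrogen you go from a charge of -0.12 e on N3 at the reactant end of the path to a charge of -0.06 e on N3 at the transition state. On the other you go from a charge of -0.11 e on N6 at the reactant end of the path to a charge of -0.04 e on N6 at the transition state.

And the course of the path? The path has a single stage, and along the path C2-N3 and N6-C1 change together. C2-N3 has made 43% of its change in bond order at the transition state, and N6-C1 has made 40% of its change in bond order. At the transition state, C2-N3 and N6-C1 are about equally far along. On average the two breaking bonds stand at 41% of their change in bond order at the transition state. The blind forecast that the transition state would be early does not hold: this is a central transition state.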